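How high is the barrier of this step, and what does it come to at other levels of theory?

Two bonds have to be made in `C/[CH:2]=[CH:8]/[CH:7]=[CH:4]/Cl.FC(F)[CH:1]=[O:5]>>C[C@H:2]1[CH:8]=[CH:7][C@@H:4](Cl)[O:5][C@H:1]1C(F)F`: C2-C1 and C4-O5. Look at where they go. C2 and C4 are the two ends of the chain of four carbons, with the methyl group on C2 and the chlorine on C4. C1 carries the difluoromethyl group and is doubly bonded to O5. In the drawn product, C1-O5 drops to a single bond, and so do C2-C8 and C7-C4, while C8-C7 rises to a double bond. The product is a ring of six atoms with one oxygen in it. The step drawn here, read from left to right, is a hetero-Diels-Alder reaction of a diene with a heterodienophile.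

The saddle point and the minima on both sides were optimised at B3LYP-D3(BJ)/def2-SVP, and every other level is a single point on those geometries. At the saddle point the reacting atoms form a ring of six atoms, and the transition state is endo, with the difluoromethyl group as the reference group. So there are two things to ask. How high is the barrier at each level? And what is the reaction energy at each?

One convention comes first: unless something else is named, barriers are counted from the separated molecules and given in electronic energy, in the gas phase, at B3LYP-D3(BJ)/def2-SVP. The starting value for this step is a barrier that comes to 13.2 kcal/mol above the separated molecules, in electronic energy at B3LYP-D3(BJ)/def2-SVP in the gas phase. Keeping the functional and taking another basis set gives a barrier that comes to 13.3 kcal/mol above the separated molecules, in electronic energy at B3LYP-D3(BJ)/6-31G(d)//B3LYP-D3(BJ)/def2-SVP in the gas phase. Taking another functional with another basis set gives a barrier that comes to 19.5 kcal/mol above the separated molecules, in electronic energy at ωB97M-V/def2-TZVP//B3LYP-D3(BJ)/def2-SVP in the gas phase.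

Now the reaction energies, in the same order of levels. The starting value here is a -33.9 kcal/mol reaction energy between the separate, relaxed molecules of the two sides, in electronic energy at B3LYP-D3(BJ)/def2-SVP in the gas phase. The second level has a -33.5 kcal/mol reaction energy between the separate, relaxed molecules of the two sides, in electronic energy at B3LYP-D3(BJ)/6-31G(d)//B3LYP-D3(BJ)/def2-SVP in the gas phase. The third has a -32.3 kcal/mol reaction energy between the separate, relaxed molecules of the two sides, in electronic energy at ωB97M-V/def2-TZVP//B3LYP-D3(BJ)/def2-SVP in the gas phase.

How far does each single-point barrier stand from the starting value? Set against B3LYP-D3(BJ)/def2-SVP, B3LYP-D3(BJ)/6-31G(d)//B3LYP-D3(BJ)/def2-SVP moves the barrier, counted from the separated molecules, by 0.1 kcal/mol: the two values count as about the same; both barriers are in electronic energy in the gas phase. Set against B3LYP-D3(BJ)/def2-SVP, ωB97M-V/def2-TZVP//B3LYP-D3(BJ)/def2-SVP raises the barrier, counted from the separated molecules, by 6.3 kcal/mol; both barriers are in electronic energy in the gas phase.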